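In `O=[N:1][CH2:7][CH2:2][OH:5]` a nitroso group is attached through N1 to the methylene carbon C7, and the neighbouring methylene carbon C2 carries the hydroxyl group through O5. The four labelled atoms thus form a chain, N1, C7, C2, O5, in which nitrogen and the hydroxyl oxygen occupy the two ends. The products are `C=C` and `O=NO`, and the bookkeeping follows from comparing the two sides of `O=[N:1][CH2:7][CH2:2][OH:5]>>[CH2:7]=[CH2:2].O=[N:1][OH:5]`. The hydroxyl oxygen, keeping its hydrogen, is handed over to nitrogen: O5-N1 forms. The two bonds that tie the heteroatoms to the carbon pair are given up: C7-N1 breaks and C2-O5 breaks. What remains between the carbons, C2-C7, rises to a double bond. At the saddle point the reacting atoms N1, C7, C2 and O5 form a ring of four atoms.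

The case is of interest here as a test of how a barrier depends on the level at which it is evaluated. The saddle point and the minima on both sides were optimised at B3LYP-D3(BJ)/def2-SVP; each other level enters as a single point on those geometries. Two questions are open. How high is the barrier of this four-membered exchange at each of the levels? And by how much does each of the other levels differ from the geometry's own?

A convention is needed before any energy is quoted: the level is B3LYP-D3(BJ)/def2-SVP in the gas phase and the energies are given in electronic energy, unless something else is named; a barrier is counted from the minimum at the reactant end of the path. For the barrier, the barrier in electronic energy above the minimum at the reactant end of the path in the gas phase, always with the saddle point and the minima on both sides as optimised at B3LYP-D3(BJ)/def2-SVP, comes to 57.7 kcal/mol at B3LYP-D3(BJ)/def2-SVP, 58.3 kcal/mol at B3LYP/def2-SVP and 67.4 kcal/mol at ωB97M-V/def2-TZVP.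

The reaction energies are a separate matter. At the geometry's own level the calculation finds a reaction energy of 16.2 kcal/mol in electronic energy between the minima at the two ends of the path at B3LYP-D3(BJ)/def2-SVP in the gas phase. The corresponding single point yields a reaction energy of 15.2 kcal/mol in electronic energy between the minima at the two ends of the path at B3LYP/def2-SVP//B3LYP-D3(BJ)/def2-SVP in the gas phase. The remaining level of the set gives a reaction energy of 17.3 kcal/mol in electronic energy between the minima at the two ends of the path at ωB97M-V/def2-TZVP//B3LYP-D3(BJ)/def2-SVP in the gas phase.

There remain the shifts of the barrier against the geometry's own level, taken in the same order of levels. In the first comparison, going from B3LYP-D3(BJ)/def2-SVP to B3LYP/def2-SVP//B3LYP-D3(BJ)/def2-SVP, in electronic energy in the gas phase, moves the barrier, counted from the minimum at the reactant end of the path, by 0.7 kcal/mol, which counts as about the same. In the second, going from B3LYP-D3(BJ)/def2-SVP to ωB97M-V/def2-TZVP//B3LYP-D3(BJ)/def2-SVP, in electronic energy in the gas phase, raises the barrier, counted from the minimum at the reactant end of the path, by 9.7 kcal/mol.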